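`C[CH:5](C)[C:1](N)(ON)[OH:6]`

Start from the drawing, where the reacting carbon C1 carries four groups: an amino group, an aminooxy group tied on through its oxygen, a hydroxyl group made up of O6 and H6, and C5, which itself bears two methyl groups and one hydrogen. The step as drawn: `C[CH:5](C)[C:1](N)(ON)[OH:6]>>NO[C:1](N)=[O:6].C[CH2:5]C`. The steps of one class all share one pattern of changing bonds between the same elements; in this step a carbon-hydrogen bond forms, a carbon-carbon bond breaks, a hydrogen-oxygen bond breaks and a carbon-oxygen single bond becomes a double bond; the members are steps that start from one molecule, taken from two public data sets and computed anew. Of a structure only the changing bonds, and which of them have an atom in common, decide on membership; 10 non-hydrogen atoms is the largest member's size. The starting material `C[CH:5](C)[C:1](N)([OH:6])ON` is one open-chain molecule, and C1 in it has three heteroatoms and a single carbon as neighbours. H6 starts on O6 and ends on C5, two atoms that share C1 as a neighbour. By label: C5-H6 forms, H6-O6 breaks, C5-C1 breaks, and C1-O6 rises to a double bond. C1, C5, H6 and O6 are the reacting atoms, and at the saddle point they form a ring of four atoms. One molecule goes in and two come out. The piece holding C1 is `NO[C:1](N)=[O:6]`, where C1 now bears a double bond to O6 and has lost its carbon neighbour, and O6 is a carbonyl oxygen. The piece holding C5 is propane, `C[CH2:5]C`, where C5 bears the former H6 in the place of C1. The two barriers are taken from the minimum at the reactant end of the path; one level serves throughout, B3LYP-D3(BJ)/def2-SVP in the gas phase, for geometries and harmonic frequencies too; in this class one molecule passes through the saddle point. The zero-point energy is the vibrational energy left at absolute zero; the saddle point's share less the starting point's is added to the electronic barrier. In electronic energy the barrier is 69.0 kcal/mol, with zero-point energy 63.9 kcal/mol: this step's correction comes to -5.1 kcal/mol. Four in five of 191 counted steps of the class show a correction from -5.7 kcal/mol to -3.9 kcal/mol, median -4.9 kcal/mol; this step's correction lies inside that range. On a further step of the class take 4.9 kcal/mol off the electronic barrier and keep a margin of 1.0 kcal/mol: that held in at least four of five counted steps. Here: 69.0 kcal/mol less 4.9 kcal/mol leaves 64.1 kcal/mol, against 63.9 kcal/mol computed: 0.2 kcal/mol apart, inside the margin.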